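Begin with the frontier orbitals of the two molecules in `C[C:7]#[N+:9][C-:1](C)C.CCC[C:4]#[N:2]>>CCC[C:4]1=[N:2][C:1](C)(C)[N:9]=[C:7]1C`. Here partner A is `C[C:7]#[N+:9][C-:1](C)C`, which bears C1, C7 and N9, and partner B is `CCC[C:4]#[N:2]`, which bears N2 and C4. Partner A has the HOMO of partner A at -4.9 eV at B3LYP-D3(BJ)/def2-SVP and the LUMO of partner A at 0.2 eV at B3LYP-D3(BJ)/def2-SVP. Partner B has the HOMO of partner B at -8.9 eV at B3LYP-D3(BJ)/def2-SVP and the LUMO of partner B at 0.6 eV at B3LYP-D3(BJ)/def2-SVP. Which pairing of filled and empty orbital has the narrower gap? The gap from the HOMO of partner B to the LUMO of partner A at B3LYP-D3(BJ)/def2-SVP, 9.0 eV, is larger than the gap from the HOMO of partner A to the LUMO of partner B at B3LYP-D3(BJ)/def2-SVP, 5.5 eV.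

What kind of step joins these two molecules? The step drawn here, read from left to right, is a 1,3-dipolar cycloaddition of a nitrile ylide to a cyano group.

Which bonds have to change in the drawing? Two bonds form: C7-C4 and C1-N2. In partner A, C7 carries one methyl group and C1 carries two, with N9 between them. In partner B, C4 carries the propyl chain and is joined to N2. The product is a ring of five atoms. C4-N2, a triple bond in partner B, is a double bond in that ring, and so is C7-N9, drawn as a triple bond in partner A. Open questions follow from this drawing: how long are the new bonds at the saddle point, how far has each come, and what does the climb to it cost?

Take the lengths next. The optimised saddle point, with a single imaginary frequency of 249i cm-1, has 2.26 Å for C7-C4 and 2.43 Å for C1-N2 at the transition state. The finished ring has C7-C4 measuring 1.50 Å at the product end of the path and C1-N2 measuring 1.47 Å.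

How far has each new bond come? Here bond orders are Wiberg bond orders in the IAO basis and charges are IAO charges, at B3LYP-D3(BJ)/def2-SVP. C7-C4 has covered 27% of the way to its product bond order at the transition state, and C1-N2 has covered 16% of the way to its product bond order. On average the two forming bonds stand at 21% of their change in bond order. At this point the cyano group shows a C4-N2 bond order of 2.60. Where does this place the saddle point between the two ends? The saddle point is early, and along the path the bonds change in one stage.

Which partner gives electrons on the way there? Partner A has given up 0.19 e of charge at the transition state, and partner B has taken up 0.19 e of charge at the transition state.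

Now the energies, and a convention for them: unless the sentence names something else, read every energy as electronic energy at ωB97M-V/def2-TZVP on geometries from B3LYP-D3(BJ)/def2-SVP in the gas phase and every barrier as measured from the separated molecules. What does it cost to bend each partner into its shape at the saddle point? The electronic distortion energy of partner B at B3LYP-D3(BJ)/def2-SVP in the gas phase, 7.1 kcal/mol, is smaller than that of partner A, 10.3 kcal/mol. Against this cost stands an electronic interaction energy of -16.8 kcal/mol between the two distorted partners at the transition state at B3LYP-D3(BJ)/def2-SVP in the gas phase.

How high is the barrier itself? In the calculation, keeping the structures of the saddle point and of the minima on both sides as B3LYP-D3(BJ)/def2-SVP gave them, the barrier in electronic energy above the separated molecules in the gas phase is 3.3 kcal/mol at M06-2X/6-311+G(d,p), 4.1 kcal/mol at ωB97X-D/6-311+G(d,p) and 3.4 kcal/mol at ωB97M-V/def2-TZVP.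

Where does the step end, once the ring is closed? The calculation arrives at a reaction energy that comes to -65.4 kcal/mol in electronic energy between the separate, relaxed molecules of the two sides at ωB97M-V/def2-TZVP//B3LYP-D3(BJ)/def2-SVP in the gas phase.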